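What does this step join, and what does it make?

Take the drawing and read what sits at each reacting atom: `[N-:2]=[N+:4]=[O:6].c1coc(C[C:7]#[CH:9])n1>>c1coc(C[c:7]2[o:6][n:4][n:2][cH:9]2)n1`. As drawn, from left to right, this step is a 1,3-dipolar cycloaddition of nitrous oxide to an alkyne. On the left stand two molecules. Nitrous oxide, `[N-:2]=[N+:4]=[O:6]`, is a chain of three atoms with nothing else attached: N2 at one end carries the negative formal charge, N4 in the middle carries the positive one, and O6 is the other end. The alkyne, `[CH:9]#[C:7]Cc1ncco1`, has its triple bond between C7 and C9. C9 is the end of the chain and bears one hydrogen. C7 bears a methylene group, and that methylene links it to an oxazole ring, at the ring carbon between the ring oxygen and the ring nitrogen. On the right stands one molecule, `c1coc(C[c:7]2[cH:9][n:2][n:4][o:6]2)n1`. Two bonds are new there: O6-C7 forms and N2-C9 forms. These close a second ring of five atoms, made of O6, N4, N2, C9 and C7. No pair of atoms bonded on the left is unbonded on the right. O6-N4 drops to a single bond, and C7-C9 drops to a double bond. The product carries no formal charge.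

Electronic energies in the gas phase are used throughout; a reaction energy is the difference between the separate, relaxed molecules of the two sides; the two levels differ in how the energy is computed, not in the structures: the geometries are those of B3LYP-D3(BJ)/def2-SVP. At B3LYP/def2-SVP this step's reaction energy is -43.4 kcal/mol; at B3LYP-D3(BJ)/def2-SVP it is -47.4 kcal/mol: a shift of -4.0 kcal/mol. For this class (119 counted steps), the shift has a median of -4.3 kcal/mol, eight of ten from -6.0 kcal/mol to -3.9 kcal/mol; this step, one of those counted, lies inside that span. As to a further step of the class, take 4.3 kcal/mol off the value at B3LYP/def2-SVP, and the result estimates that step's reaction energy at B3LYP-D3(BJ)/def2-SVP, usually to within 1.7 kcal/mol, that span's farthest reach from its median; it is the shift's spread that the margin measures: how near either level comes to the true value is another matter. Applied to this step, the rule turns -43.4 kcal/mol into -47.7 kcal/mol (less 4.3 kcal/mol); the value computed at B3LYP-D3(BJ)/def2-SVP is -47.4 kcal/mol; the difference, 0.3 kcal/mol, is inside the margin; the rule aside, 4.0 kcal/mol separates the value at B3LYP/def2-SVP from the value at B3LYP-D3(BJ)/def2-SVP.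

How often such an estimate holds was counted on some computed cases of the class; for further cases it may hold less often.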